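`C/[CH:1]=[N+:8](/C)[O-:7].FC(F)(F)[N:5]=[CH2:6]`

As drawn, C1 carries a methyl group and a hydrogen, N8 a methyl group, N5 a trifluoromethyl group, and C6 two hydrogens: `C/[CH:1]=[N+:8](/C)[O-:7].FC(F)(F)[N:5]=[CH2:6]>>C[C@H:1]1[N:8](C)[O:7][N:5](C(F)(F)F)[CH2:6]1`. The step drawn here, read from left to right, is a 1,3-dipolar cycloaddition of a nitrone to an imine. This way round is one of two ways in which these two partners could add; calculation alone does not settle which way such partners take in an experiment. The left-hand molecule is the nitrone: C1 is double-bonded to N8, N8 bears the formal positive charge, and O7, bonded to N8, bears the formal negative charge. The other molecule is the imine, neutral, with its double bond between N5 and C6. The right-hand side is one neutral molecule, with a saturated five-membered ring that holds two carbons, two nitrogens and one oxygen. Pairing to keep straight: the nitrone's C1 goes to the imine's C6 and its O7 to the imine's N5, giving two new bonds, C1-C6 and O7-N5. C1-N8 drops to a single bond, and C6-N5 drops to a single bond. O7 now links the ring nitrogens N8 and N5, and the formal charges are gone. C1 is a stereocentre in the product, drawn as one configuration, with its methyl group, its hydrogen, N8 and C6 around it. All energies are electronic energies in the gas phase; the geometries come from B3LYP-D3(BJ)/def2-SVP and stay the same at both levels; each reaction energy is taken between the separate, relaxed molecules of the two sides. At B3LYP-D3(BJ)/def2-SVP this step's reaction energy is 2.3 kcal/mol; at ωB97M-V/def2-TZVP it is 0.7 kcal/mol; that is a shift of -1.6 kcal/mol. Among the 73 steps counted for this class, the same change of level shifts the reaction energy by -2.9 kcal/mol in the median, by -5.4 kcal/mol to -1.5 kcal/mol in eight of ten; this step, not one of those counted, lies inside that span. As to a further step of the class, the estimate of the reaction energy at ωB97M-V/def2-TZVP is the value at B3LYP-D3(BJ)/def2-SVP less 2.9 kcal/mol, give or take 2.5 kcal/mol, that span's farthest reach from its median; the margin tells how well the one level can stand in for the other in this class, not how accurate either is. Applied to this step, the rule turns 2.3 kcal/mol into -0.6 kcal/mol (less 2.9 kcal/mol); the value computed at ωB97M-V/def2-TZVP is 0.7 kcal/mol; the difference, 1.3 kcal/mol, is inside the margin.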